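`CCC[C:7]([O:5][CH2:1][C:9]#[CH:3])=[CH2:2]`

C2-C3 has to form and O5-C1 has to break. That is the job in `CCC[C:7]([O:5][CH2:1][C:9]#[CH:3])=[CH2:2]>>CCC[C:7](=[O:5])[CH2:2][CH:3]=[C:9]=[CH2:1]`. As drawn, from left to right, this step is a propargyl Claisen-type [3,3]-sigmatropic rearrangement to an allene.

I read the reactant, `[CH:3]#[C:9][CH2:1][O:5][C:7](=[CH2:2])CCC`, atom by atom. C7 carries the propyl chain, O5 and a double bond to C2, so C2 is a terminal methylene. O5 joins C7 to C1. C1 is a methylene, and it is joined to C9. C9 is triple-bonded to C3, and C3 is the terminal alkyne carbon with its one hydrogen.

Now the other side, `[CH2:1]=[C:9]=[CH:3][CH2:2][C:7](=[O:5])CCC`. There C7-O5 is a double bond, so C7 is a ketone carbon. C2-C7 is a single bond, and C2 is a methylene between C7 and C3. C3 carries one hydrogen and is double-bonded to C9. C9 is double-bonded to C1, and C1 is the terminal methylene of the allene.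

I write the atoms that take part as a chain: C2, C7, O5, C1, C9, C3. The chain runs from one carbon of the new bond to the other, and O5-C1 is its central bond. In the calculation these atoms form a ring of six at the transition state.

Three things are open: the height of the climb, the place of the transition state on the path, and how far the bond changes have come there. I fix my conventions now: energies are given in electronic energy at B3LYP-D3(BJ)/def2-SVP in the gas phase, unless something else is named, and a barrier is counted from the minimum at the reactant end of the path, and by bond order is meant the Wiberg bond order in the IAO basis.

I put my eye on C2 and C3, then on O5 and C1. At 1% of the stretch of the path in which the bonds change the electronic energy at B3LYP-D3(BJ)/def2-SVP in the gas phase is 12.4 kcal/mol above the minimum at the reactant end of the path, with C2-C3 at 2.68 Å (bond order 0.04), O5-C1 at 1.46 Å (0.89).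

Where does the transition state lie? The transition state lies at 42% of the stretch of the path in which the bonds change.

How high is it? The climb comes to a barrier of 23.8 kcal/mol in electronic energy above the minimum at the reactant end of the path at B3LYP-D3(BJ)/def2-SVP in the gas phase. Beside that stands a barrier of 28.1 kcal/mol in electronic energy above the minimum at the reactant end of the path at ωB97M-V/def2-TZVP//B3LYP-D3(BJ)/def2-SVP in the gas phase.

How far have the bond changes come at that point? Judged by how far the bond changes have come at the transition state, 38% on average (under 40% early, over 60% late), the transition state is early; the per cent of the stretch says where it lies on the way, which is another measure. The path has a single stage.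

I turn to C2-C3 and O5-C1 again. At 100% of the stretch of the path in which the bonds change the electronic energy at B3LYP-D3(BJ)/def2-SVP in the gas phase is 11.1 kcal/mol below the minimum at the reactant end of the path, with C2-C3 at 1.56 Å (bond order 0.94), O5-C1 at 2.35 Å (0.04). At 100% of that stretch the path is not yet at its end: the energy there lies 18.0 kcal/mol above the minimum at the product end of the path. The step has a reaction energy in electronic energy between the minima at the two ends of the path at B3LYP-D3(BJ)/def2-SVP in the gas phase that comes to -29.1 kcal/mol.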